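Reading the reactant `COC(OC)/[CH:2]=[CH:9]/[CH2:7][O:1][C:4](C(F)(F)F)=[NH:5]` from the left: C2 carries the carbon with the two methoxy groups and is double-bonded to C9. C9 is bonded to C7, a methylene carbon, and C7 is bonded to O1. O1 sits on C4, which carries the trifluoromethyl group and is double-bonded to N5, and N5 bears one hydrogen. The product is `COC(OC)[C@H:2]([CH:9]=[CH2:7])[NH:5][C:4](C(F)(F)F)=[O:1]`. As drawn, from left to right, this step is a [3,3]-sigmatropic rearrangement of an allylic imidate to an amide (the Overman type).

Comparing the two drawings: N5-C2 forms and O1-C7 breaks. C4-O1 rises to a double bond, N5-C4 drops to a single bond, C7-C9 rises to a double bond and C9-C2 drops to a single bond. In the reactant C2, C9, C7, O1, C4 and N5 make an open chain with C2 and N5 at its two ends, so the new bond joins the ends of that chain, and the bond that breaks lies in its middle. On the product side C4 is an amide carbonyl carbon with the trifluoromethyl group still on it, and C9 and C7 make a vinyl group. C2 carries four different groups there: a hydrogen, the carbon with the two methoxy groups, C9 and N5. The product is drawn with one configuration at that centre. The carbon with the two methoxy groups stays on C2 on both sides of the arrow.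

For the path itself, the level is B3LYP-D3(BJ)/def2-SVP in the gas phase, the energies are given in electronic energy and a barrier is counted from the minimum at the reactant end of the path, unless something else is named. For the bonds, the bond orders are of Wiberg's kind, in the IAO basis and the charges are IAO charges.

Look at N5-C2 and O1-C7 here: at 26% of the stretch of the path in which the bonds change, the electronic energy at B3LYP-D3(BJ)/def2-SVP in the gas phase is 26.2 kcal/mol above the minimum at the reactant end of the path, with N5-C2 at 2.35 Å (bond order 0.15), O1-C7 at 1.81 Å (0.58).

Where does the transition state lie on this stretch? The transition state comes at 42% of the stretch of the path in which the bonds change.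

How high does that transition state stand? The calculation finds a barrier that comes to 28.8 kcal/mol above the minimum at the reactant end of the path, in electronic energy at B3LYP-D3(BJ)/def2-SVP in the gas phase. Beside it stands a barrier that comes to 34.8 kcal/mol above the minimum at the reactant end of the path, in electronic energy at ωB97M-V/def2-TZVP//B3LYP-D3(BJ)/def2-SVP in the gas phase.

How far have the forming and breaking bonds changed in bond order at that point? The two forming and breaking bonds have made 44% of their change in bond order at the transition state, on average: by that measure (under 40% early, over 60% late) it is central; where it lies on the way, in per cent of the stretch, is another measure. The path has a single stage. The reacting atoms form a ring of six atoms at the transition state, in the chair shape.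

Then N5-C2 and O1-C7 again: at 50% of the stretch of the path in which the bonds change, the electronic energy at B3LYP-D3(BJ)/def2-SVP in the gas phase is 28.0 kcal/mol above the minimum at the reactant end of the path, with N5-C2 at 2.13 Å (bond order 0.39), O1-C7 at 2.07 Å (0.28). At 50% of that stretch the path is not yet at its end: the energy there lies 45.8 kcal/mol above the minimum at the product end of the path. The step has a -17.8 kcal/mol reaction energy between the minima at the two ends of the path, in electronic energy at B3LYP-D3(BJ)/def2-SVP in the gas phase.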